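Follow the rearrangement `N/[N:5]=[CH:9]\N[NH:1][CH:6]=O>>N[N:5]([CH:6]=O)[CH:9]1N[NH:1]1` along its path, from the reactant end to the product end, and state which bonds change, where the transition state lies and what the barrier is.

Two bonds have to form, N1-C9 and C6-N5, and one has to break, N1-C6; C9-N5 drops to a single bond. On the left of the arrow the molecule is an open chain. N5 carries an amino group and is joined to C9 by a double bond; C9 is bonded to an unlabelled nitrogen, that nitrogen to N1, and N1 to the formyl carbon C6. On the right, C6 with its oxygen is bonded to N5, so the formyl group has moved from N1 to N5. C9, the unlabelled nitrogen and N1 are already linked in a row, so N1-C9 closes a ring of three atoms. C9 stays bonded to N5, which hangs on that ring in the drawn product `N[N:5]([CH:6]=O)[CH:9]1N[NH:1]1`. The reacting atoms N1, C6, N5 and C9 form a ring of four atoms at the transition state.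

For the energies that come now, barriers are counted from the minimum at the reactant end of the path; unless something else is named they are given in electronic energy, in the gas phase, at B3LYP-D3(BJ)/def2-SVP. Bond orders are Wiberg bond orders in the IAO basis.

The atoms to watch are N1, C9, C6 and N5: at 25% of the stretch of the path in which the bonds change the electronic energy at B3LYP-D3(BJ)/def2-SVP in the gas phase is 45.1 kcal/mol above the minimum at the reactant end of the path, with N1-C9 at 2.10 Å (bond order 0.05), C6-N5 at 2.67 Å (0.02), N1-C6 at 1.46 Å (0.96).

Where does the transition state lie? The transition state lies at 53% of the stretch of the path in which the bonds change, and judged by how far the bond changes have come, the transition state is central.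

How high does the path reach at that point? The calculation gives a barrier in electronic energy above the minimum at the reactant end of the path at B3LYP-D3(BJ)/def2-SVP in the gas phase that comes to 79.3 kcal/mol. Right beside it comes a barrier in electronic energy above the minimum at the reactant end of the path at ωB97M-V/def2-TZVP//B3LYP-D3(BJ)/def2-SVP in the gas phase that comes to 72.9 kcal/mol.

Which of the two new bonds has come further at the transition state, and how does N1-C6 compare with N1-C9 there? At the transition state, C6-N5 is less advanced than N1-C9, and N1-C9 is further along than N1-C6 at the transition state.

Do C6-N5 and N1-C6 change together or one after the other? Along the path C6-N5 and N1-C6 change together.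

At which place in the stretch does each of the three bonds reach the middle of its change? N1-C9 reaches half of its change at 50% of the stretch of the path in which the bonds change, C6-N5 reaches half of its change at 62% of that stretch, and N1-C6 reaches half of its change at 63% of that stretch. The path has a single stage.

N1-C6 is the bond to look at next: at 76% of the stretch of the path in which the bonds change the electronic energy at B3LYP-D3(BJ)/def2-SVP in the gas phase is 56.6 kcal/mol above the minimum at the reactant end of the path, with N1-C9 at 1.45 Å (bond order 0.94), C6-N5 at 1.54 Å (0.87), N1-C6 at 1.91 Å (0.30). At 76% of that stretch the path is not yet at its end: the energy there lies 34.2 kcal/mol above the minimum at the product end of the path. The whole step comes with a 22.4 kcal/mol reaction energy in electronic energy between the minima at the two ends of the path at B3LYP-D3(BJ)/def2-SVP in the gas phase.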